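The groups on and next to the reacting atoms can be read from the step as drawn: `OC/[CH:2]=[CH:6]/[CH:9]=[CH:1]/CCC[CH:3]=[CH2:8]>>OC[C@@H:2]1[CH2:8][C@@H:3]2CCC[C@@H:1]2[CH:9]=[CH:6]1`. The chain C2, C6, C9, C1 holds two double bonds separated by one single bond. C2, at one end of that chain, carries a hydroxymethyl group. C1, at the other end, carries a tether of three methylene groups, and this tether ends at C3. C3 is doubly bonded to C8, a terminal methylene carbon. C6 and C9 carry hydrogen alone. Two bonds form, C1-C3 and C2-C8. C9-C6 rises to a double bond, while C1-C9, C6-C2 and C3-C8 each drop to a single bond. The drawn product holds a five-membered ring fused to a six-membered ring.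

As drawn, from left to right, this step is an intramolecular Diels-Alder reaction.

What barrier does this step have at the level where its structures were found? How far does that number differ at other levels, and what reaction energy does each level give?

The saddle point and the minima on both sides were optimised at B3LYP-D3(BJ)/def2-SVP, and every other level discussed here is a single point on those geometries. The optimised saddle point has a cis ring fusion. The level is B3LYP-D3(BJ)/def2-SVP in the gas phase, the energies are given in electronic energy and a barrier is counted from the reactant at its lowest located minimum, unless something else is named. For this step, the calculation arrives at a barrier of 22.3 kcal/mol above the reactant at its lowest located minimum, in electronic energy at B3LYP-D3(BJ)/def2-SVP in the gas phase. Between the two ends of the step stands a -34.2 kcal/mol reaction energy between the reactant and the product, each at its lowest located minimum, in electronic energy at B3LYP-D3(BJ)/def2-SVP in the gas phase.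

The first single point, on those same structures, yields a barrier of 28.6 kcal/mol above the reactant at its lowest located minimum, in electronic energy at B3LYP/6-31G(d)//B3LYP-D3(BJ)/def2-SVP in the gas phase. Its counterpart for the whole step is a -29.1 kcal/mol reaction energy between the reactant and the product, each at its lowest located minimum, in electronic energy at B3LYP/6-31G(d)//B3LYP-D3(BJ)/def2-SVP in the gas phase. For this saddle point, from B3LYP-D3(BJ)/def2-SVP to B3LYP/6-31G(d)//B3LYP-D3(BJ)/def2-SVP the barrier, counted from the reactant at its lowest located minimum, rises by 6.3 kcal/mol; both barriers are in electronic energy in the gas phase.

The next single point keeps that basis set and exchanges the functional, returning a barrier of 24.1 kcal/mol above the reactant at its lowest located minimum, in electronic energy at M06-2X/6-31G(d)//B3LYP-D3(BJ)/def2-SVP in the gas phase. The whole step then comes to a -40.3 kcal/mol reaction energy between the reactant and the product, each at its lowest located minimum, in electronic energy at M06-2X/6-31G(d)//B3LYP-D3(BJ)/def2-SVP in the gas phase. Here, from B3LYP-D3(BJ)/def2-SVP to M06-2X/6-31G(d)//B3LYP-D3(BJ)/def2-SVP the barrier, counted from the reactant at its lowest located minimum, rises by 1.8 kcal/mol; both barriers are in electronic energy in the gas phase.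

The final single point keeps this functional and changes the basis set, which brings a barrier of 26.8 kcal/mol above the reactant at its lowest located minimum, in electronic energy at M06-2X/def2-TZVP//B3LYP-D3(BJ)/def2-SVP in the gas phase. For the whole step it gives a -34.7 kcal/mol reaction energy between the reactant and the product, each at its lowest located minimum, in electronic energy at M06-2X/def2-TZVP//B3LYP-D3(BJ)/def2-SVP in the gas phase. On this last pair of levels, from B3LYP-D3(BJ)/def2-SVP to M06-2X/def2-TZVP//B3LYP-D3(BJ)/def2-SVP the barrier, counted from the reactant at its lowest located minimum, rises by 4.5 kcal/mol; both barriers are in electronic energy in the gas phase.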